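Trust only what the drawing shows: `c1cncc(C[C:5]#[CH:6])c1.C[S:3][OH:9]>>C[S@@:3](/[CH:6]=[CH:5]/Cc1cccnc1)=[O:9]`. On the left, C6 is the end of a triple bond and carries one hydrogen. C5 is the inner carbon of that triple bond. It carries a methylene group, and the methylene group is joined to a pyridine ring, with one ring carbon between the point of attachment and the ring nitrogen. In the other molecule, S3 carries a methyl group and O9, and O9 carries H9. On the right, S3 sits on C6, the former H9 sits on C5, and the methyl group is still on S3. The drawing demands three changes: C5-H9 forms, C6-S3 forms and O9-H9 breaks. C5 and C6, joined by a triple bond on the left, are joined by a double bond on the right, and S3-O9 goes from a single bond to a double bond. As drawn, from left to right, this step is a syn addition of a sulfenic acid to an alkyne over five centres, giving the vinyl sulfoxide.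

A drawing gives no heights and no distances, and those need terms before anyone can check them. Unless the sentence names something else, read every energy as electronic energy at B3LYP-D3(BJ)/def2-SVP in the gas phase and every barrier as measured from the complex of the two partners. For the bonds, bond orders are Wiberg bond orders in the IAO basis and charges are IAO charges.

Where do H9 and S3 stand from C5 and C6 at the low end of the stretch? Once 3% of the stretch of the path in which the bonds change lies behind, the electronic energy at B3LYP-D3(BJ)/def2-SVP in the gas phase has come to 10.1 kcal/mol above the complex of the two partners; C5-H9 measures 1.97 Å (bond order 0.06), C6-S3 measures 2.86 Å (0.07), O9-H9 measures 0.99 Å (0.80).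

Where does the transition state lie? 50% of the stretch of the path in which the bonds change lies before the transition state. And how far have the three bonds come there by bond order? At the transition state the three forming and breaking bonds stand, on average, at 39% of their change in bond order; under 40% counts as early and over 60% as late, so it is early; the per cent of the stretch measures something else, the place on the way.

How high is that saddle point, by two methods? The climb comes out as an 18.9 kcal/mol barrier at B3LYP-D3(BJ)/def2-SVP in the gas phase, in electronic energy, above the complex of the two partners. Beside it stands a 21.7 kcal/mol barrier at ωB97M-V/def2-TZVP//B3LYP-D3(BJ)/def2-SVP in the gas phase, in electronic energy, above the complex of the two partners.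

H9 is the atom to doubt next: does O9-H9 change with C5-H9, or one after the other? Along the path O9-H9 and C5-H9 change together. Where does each bond reach its midpoint? C5-H9 is half changed at 54% of the stretch of the path in which the bonds change; C6-S3 is half changed at 51% of that stretch; O9-H9 is half changed at 53% of that stretch. Then at the transition state: which of O9-H9 and C5-H9 has come further? O9-H9 and C5-H9 are about equally far along at the transition state.

What is left of O9-H9 at that saddle point, and how much of C6-S3 and C5-H9 stands there? Once 50% of the stretch of the path in which the bonds change lies behind, the electronic energy at B3LYP-D3(BJ)/def2-SVP in the gas phase has come to 18.9 kcal/mol above the complex of the two partners; C5-H9 measures 1.49 Å (bond order 0.32), C6-S3 measures 2.34 Å (0.41), O9-H9 measures 1.14 Å (0.55). The point at 50% of that stretch is not the path's end: its energy stands 36.4 kcal/mol above the minimum at the product end of the path. The calculation gives a -17.5 kcal/mol reaction energy at B3LYP-D3(BJ)/def2-SVP in the gas phase, in electronic energy, between the minima at the two ends of the path. The def2-SVP basis is too small for the bonds of oxidised sulfur. This step's reaction energy is better taken from ωB97M-V/def2-TZVP, which on the same geometries gives -25.5 kcal/mol.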